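The bonds to be made and broken can be read from the labels of `C/[N+:7]([O-:5])=[CH:9]/C1CC1.N#CC[CH:6]=[CH2:8]>>C[N:7]1[O:5][CH2:8][C@H:6](CC#N)[C@H:9]1C1CC1`. The step drawn here, read from left to right, is a 1,3-dipolar cycloaddition of a nitrone to an alkene. Two bonds form: C9-C6, which joins the carbon bearing the cyclopropyl group to the carbon bearing the cyanomethyl group, and O5-C8, which joins the oxygen to the methylene end of the alkene. The C9-N7 double bond drops to a single bond, and the C6-C8 double bond drops to a single bond. In the nitrone, N7 carries a formal positive charge and a methyl group, O5 carries a formal negative charge, and C9 carries one hydrogen and a cyclopropyl group. As drawn, the methyl group on N7 and the cyclopropyl group on C9 stand on opposite sides of the C9-N7 double bond. The alkene is a terminal one: C8 has two hydrogens, and C6 has one hydrogen and the cyanomethyl group. The product is a neutral five-membered ring of N7, O5, C8, C6 and C9, with new stereocentres at C6 and C9. At the saddle point the reacting atoms form a ring of five atoms, and the arrangement is endo, with the cyanomethyl group as the reference group. B3LYP-D3(BJ)/def2-SVP for energies, geometries and harmonic frequencies alike, ideal gases at 298.15 K and 1 atm each; in this class two molecules meet at the saddle point, and barriers count from the separated molecules. Zero-point energy, thermal enthalpy and entropy all change on the way up; the first two changes, and minus the temperature times the third, make the electronic barrier a free energy of activation. This step has an electronic barrier of 8.0 kcal/mol; in free energy it stands at 22.9 kcal/mol: a correction of +14.9 kcal/mol. +14.1 kcal/mol is the entropy term by itself: where two molecules moved and turned freely, one unit does so at the saddle point, and the rest has become vibration. +14.6 kcal/mol is the median correction over 318 of the class's steps, and +13.6 kcal/mol to +15.5 kcal/mol holds four in five of them; the step told here lies inside that range. An estimate for a further step of the class: its electronic barrier and 14.6 kcal/mol on top, give or take 1.0 kcal/mol; at least four counted steps in five bear that out. This step's own sum, 22.6 kcal/mol, misses the computed 22.9 kcal/mol by 0.3 kcal/mol: inside the margin.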